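Start with the groups around the reacting atoms in `O=C1CC[N+:4](=[CH2:9])[N-:3]1.FC(F)C[C:8]#[CH:7]>>O=C1CC[N:4]2[CH2:9][C:8](CC(F)F)=[CH:7][N:3]12`. The left-hand molecule is a five-membered ring that holds a carbonyl group. N3 carries a formal negative charge and is bonded to the carbonyl carbon. Its neighbour N4 carries the positive charge and a double bond to the methylene carbon C9. In the right-hand molecule C7 is the terminal alkyne carbon, and C8 bears a methylene group that leads on to a carbon with two fluorines. What has to happen? C9-C8 forms, N3-C7 forms, C9-N4 drops to a single bond, and C7-C8 drops from a triple to a double bond.

The step drawn here, read from left to right, is a 1,3-dipolar cycloaddition of an azomethine imine to an alkyne.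

How high should the climb be? The forecaster reasoned that the negative charge on N3 was spread onto the carbonyl oxygen. It reasoned that the alkyne lacked a conjugating group. The forecaster judged that both features would raise the barrier. And the energy of the whole step? The forecaster reasoned that two pi bonds would be traded for two new sigma bonds. It expected that exchange to release energy, with the product's double bond conjugated to the adjacent nitrogen lone pair.

So which number do you call the barrier? Unless something else is named, barriers are counted from the separated molecules and given in electronic energy, in the gas phase, at ωB97M-V/def2-TZVP//B3LYP-D3(BJ)/def2-SVP. On that count the calculation arrives at a barrier that comes to 9.4 kcal/mol above the separated molecules, in electronic energy at ωB97M-V/def2-TZVP//B3LYP-D3(BJ)/def2-SVP in the gas phase. The blind forecast of 20.0 kcal/mol for the barrier in electronic energy above the separated molecules at ωB97M-V/def2-TZVP//B3LYP-D3(BJ)/def2-SVP in the gas phase lies 10.6 kcal/mol over the calculated value.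

Now walk through the kinds of energy. Take zero-point energy next, and you have a barrier that comes to 10.9 kcal/mol above the separated molecules, in electronic energy with zero-point energy at ωB97M-V/def2-TZVP//B3LYP-D3(BJ)/def2-SVP in the gas phase. The enthalpy of activation is the heat content of the saddle point minus that of the starting molecules: electronic energy plus zero-point and thermal energy, plus the pressure-volume term. For this step you get a barrier that comes to 10.3 kcal/mol above the separated molecules, in enthalpy at ωB97M-V/def2-TZVP//B3LYP-D3(BJ)/def2-SVP in the gas phase. What about free energy? Here you meet a barrier that comes to 24.1 kcal/mol above the separated molecules, in free energy (harmonic, 1 atm) at ωB97M-V/def2-TZVP//B3LYP-D3(BJ)/def2-SVP in the gas phase. The barrier, counted from the separated molecules, rises by 14.7 kcal/mol when free energy (harmonic, 1 atm) takes the place of electronic energy at B3LYP-D3(BJ)/def2-SVP in the gas phase. Treat the low modes after Grimme, and the figure is a barrier that comes to 24.6 kcal/mol above the separated molecules, in free energy (low modes after Grimme, 1 atm) at ωB97M-V/def2-TZVP//B3LYP-D3(BJ)/def2-SVP in the gas phase. Change the standard state, and the harmonic treatment gives a barrier that comes to 22.2 kcal/mol above the separated molecules, in free energy (harmonic, 1 M) at ωB97M-V/def2-TZVP//B3LYP-D3(BJ)/def2-SVP in the gas phase. The Grimme treatment then gives a barrier that comes to 22.7 kcal/mol above the separated molecules, in free energy (low modes after Grimme, 1 M) at ωB97M-V/def2-TZVP//B3LYP-D3(BJ)/def2-SVP in the gas phase.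

From where do you count? So far the zero has been the separated molecules. The complex of the two partners is a second starting point, and from it you read a barrier that comes to 16.6 kcal/mol above the complex of the two partners, in electronic energy at ωB97M-V/def2-TZVP//B3LYP-D3(BJ)/def2-SVP in the gas phase. The same complex, in free energy, gives a barrier that comes to 20.2 kcal/mol above the complex of the two partners, in free energy (harmonic, 1 atm) at ωB97M-V/def2-TZVP//B3LYP-D3(BJ)/def2-SVP in the gas phase. Counted from the complex of the two partners the barrier in electronic energy at B3LYP-D3(BJ)/def2-SVP in the gas phase is 9.6 kcal/mol higher than counted from the separated molecules. The depth of the complex is no sharp number here: in a double-zeta basis close partners borrow each other's basis functions, and that lowers both the complex and the transition state by a few kcal/mol against the separated molecules.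

Where does the step lead? The calculation finds a reaction energy that comes to -59.4 kcal/mol between the separate, relaxed molecules of the two sides, in electronic energy at ωB97M-V/def2-TZVP//B3LYP-D3(BJ)/def2-SVP in the gas phase. The blind forecast of -45.0 kcal/mol for the reaction energy in electronic energy between the separate, relaxed molecules of the two sides at ωB97M-V/def2-TZVP//B3LYP-D3(BJ)/def2-SVP in the gas phase lies 14.4 kcal/mol over the calculated value. The path ends with a reaction energy that comes to -52.1 kcal/mol between the minima at the two ends of the path, in electronic energy at ωB97M-V/def2-TZVP//B3LYP-D3(BJ)/def2-SVP in the gas phase. You also meet a reaction energy that comes to -52.6 kcal/mol between the minima at the two ends of the path, in electronic energy at B3LYP-D3(BJ)/def2-SVP in the gas phase.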